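The question is what the barrier of this step is, and which numbers the same saddle point carries under that name.

The step as drawn is `CO[C:6]1=[N:2][C@H:4](Br)[CH2:1]1>>CO[C:6](/[N:2]=[CH:4]/Br)=[CH2:1]`. The reactant is a four-membered ring. C6 carries the methoxy group and is doubly bonded to N2, which carries no substituent. C4 carries the bromine atom and one hydrogen, and C1 is a methylene group between C4 and C6. Reading across to the product, C1-C4 breaks. C1-C6 rises to a double bond, N2-C4 rises to a double bond, and C6-N2 drops to a single bond. The methoxy group stays on C6 and the bromine atom stays on C4, now at the end of an open chain. As drawn, from left to right, this step is a four-electron ring opening of a 1-azetine.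

Three questions are open. How high does the saddle point lie above the reactant? How far does that figure move when the energies of the same structures are taken at other levels? Where does the step end?

The height needs a convention: the level is ωB97M-V/def2-TZVP//B3LYP-D3(BJ)/def2-SVP in the gas phase and the energies are given in electronic energy, unless something else is named; a barrier is counted from the reactant at its lowest located minimum. The ring opening has a barrier in electronic energy above the reactant at its lowest located minimum at ωB97M-V/def2-TZVP//B3LYP-D3(BJ)/def2-SVP in the gas phase that comes to 37.4 kcal/mol.

Now the same structures at other levels. With the saddle point and the minima on both sides kept as optimised at B3LYP-D3(BJ)/def2-SVP, the barrier in electronic energy above the reactant at its lowest located minimum in the gas phase comes to 32.9 kcal/mol at B3LYP-D3(BJ)/def2-SVP, 36.4 kcal/mol at PBE0-D3(BJ)/def2-SVP, 35.8 kcal/mol at PBE0-D3(BJ)/def2-TZVP, 37.9 kcal/mol at ωB97X-D/def2-TZVP and 37.4 kcal/mol at ωB97M-V/def2-TZVP. Taken one at a time, set against B3LYP-D3(BJ)/def2-SVP, PBE0-D3(BJ)/def2-SVP//B3LYP-D3(BJ)/def2-SVP raises the barrier, counted from the reactant at its lowest located minimum, by 3.5 kcal/mol, both in electronic energy in the gas phase. Moving on to the next, set against B3LYP-D3(BJ)/def2-SVP, PBE0-D3(BJ)/def2-TZVP//B3LYP-D3(BJ)/def2-SVP raises the barrier, counted from the reactant at its lowest located minimum, by 2.9 kcal/mol, both in electronic energy in the gas phase. Likewise, set against B3LYP-D3(BJ)/def2-SVP, ωB97X-D/def2-TZVP//B3LYP-D3(BJ)/def2-SVP raises the barrier, counted from the reactant at its lowest located minimum, by 5.0 kcal/mol, both in electronic energy in the gas phase.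

What remains is the surrounding medium, taken in two solvents with two continuum models each. Going from the gas phase to a conductor-like polarizable continuum model of acetonitrile at B3LYP-D3(BJ)/def2-SVP, in electronic energy, raises the barrier, counted from the reactant at its lowest located minimum, by 1.7 kcal/mol. Going from the gas phase to the SMD (solvation model based on density) continuum model of acetonitrile at B3LYP-D3(BJ)/def2-SVP, in electronic energy, raises the barrier, counted from the reactant at its lowest located minimum, by 2.7 kcal/mol. Turning to the other solvent, going from the gas phase to a conductor-like polarizable continuum model of toluene at B3LYP-D3(BJ)/def2-SVP, in electronic energy, moves the barrier, counted from the reactant at its lowest located minimum, by 0.9 kcal/mol, which counts as about the same. With the second model, going from the gas phase to the SMD (solvation model based on density) continuum model of toluene at B3LYP-D3(BJ)/def2-SVP, in electronic energy, raises the barrier, counted from the reactant at its lowest located minimum, by 1.7 kcal/mol.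

That leaves the end of the path, the open-chain product `C=C(/N=C/Br)OC`. The step ends with a reaction energy in electronic energy between the minima at the two ends of the path at ωB97M-V/def2-TZVP//B3LYP-D3(BJ)/def2-SVP in the gas phase that comes to 9.6 kcal/mol. The same two minima show a reaction energy in electronic energy between the minima at the two ends of the path at B3LYP-D3(BJ)/def2-SVP in the gas phase that comes to 3.9 kcal/mol.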